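Which bonds have to be made and broken in this step: `C1COC(C2(C3OCCO3)C[C:6](=[O+:4][O-:3])C2)O1>>C1COC(C2(C3OCCO3)C[C:6]3(C2)[O:3][O:4]3)O1`?

The step drawn here, read from left to right, is a closure of a carbonyl oxide to a dioxirane.

Start with C6-O3, the new bond on the product side: it forms between the carbon C6 and the oxygen O3. C6-O4 drops to a single bond, and the drawing shows no bond lost altogether.

Now the molecules themselves. The left-hand molecule is built on a four-membered ring of carbon atoms. One corner of that ring is C6, and the corner across from it carries two dioxolane rings. Each dioxolane is a five-membered ring of three carbons and two oxygens, attached through the carbon that stands between its two oxygens. The remaining two corners are methylene groups, and these are the carbon neighbours of C6. Outside the ring, C6 is double-bonded to O4, which carries a formal positive charge. O4 is bonded in turn to O3, an end oxygen with a formal negative charge and O4 as its only partner. C6 has three neighbours on this side.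

The right-hand molecule is a dioxirane, with no formal charge on any atom. It holds a three-membered ring of one carbon and two oxygens. Those three atoms are C6, O3 and O4. C6 has four neighbours here: the two methylene carbons, O3 and O4. It is shared by both rings. O3 has two partners, C6 and O4.

Reaction energies are differences between the reactant and the product, each at its lowest located minimum; both levels are run on one set of geometries, from B3LYP-D3(BJ)/def2-SVP; the energies are electronic, in the gas phase. For this step the calculation gives a reaction energy of -21.5 kcal/mol at B3LYP-D3(BJ)/def2-SVP and of -20.1 kcal/mol at B3LYP-D3(BJ)/def2-TZVP, a shift of +1.4 kcal/mol. Over 32 counted steps of this class, the same change of level shifts the reaction energy by +2.0 kcal/mol in the median, by +1.1 kcal/mol to +2.6 kcal/mol in eight of ten; this step, one of those counted, lies inside that span. On a further step of the class, add 2.0 kcal/mol to the value at B3LYP-D3(BJ)/def2-SVP, and the result estimates that step's reaction energy at B3LYP-D3(BJ)/def2-TZVP, give or take 0.9 kcal/mol (how far that span reaches from its median); such a margin covers the move from one level to the other and says nothing of the error left at the second. This step by the rule: -21.5 kcal/mol plus 2.0 kcal/mol comes to -19.5 kcal/mol, against -20.1 kcal/mol at B3LYP-D3(BJ)/def2-TZVP; the two values lie 0.6 kcal/mol apart, inside the margin; if the 2.0 kcal/mol is left out, the gap comes to 1.4 kcal/mol.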